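`CCC(=O)[C@H:2]1[C:6](=O)[O:4][C:1]1=C(C)C`

Notes to self, starting from what sits at the reacting atoms as drawn: C2 carries a propanoyl group and one hydrogen, C6 carries a carbonyl oxygen, O4 is the bare ring oxygen, and C1 carries a double bond out of the ring to a carbon with two methyl groups.

The step as drawn: `CCC(=O)[C@H:2]1[C:6](=O)[O:4][C:1]1=C(C)C>>CCC(=O)[CH:2]=[C:6]=O.CC(C)=[C:1]=[O:4]`.

The step drawn here, read from left to right, is a [2+2] cycloreversion of a 4-alkylidene beta-lactone to two ketenes.

The reactant is one molecule with one four-membered ring, built from three carbons and one oxygen. Going round it: C2, C6, O4, C1, back to C2. C2 is the one stereocentre in the molecule. C6 is the carbonyl carbon of the ring ester, bonded to C2 and O4. O4 links C6 to C1. C1 has O4 on one side, C2 on the other, and its alkene partner outside the ring. The ketone carbonyl of the propanoyl group stands directly on C2, outside the ring, and the ethyl end of that group is a spectator in the drawing.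

All four ring bonds are on the list of changes. C2-C1 breaks. C6-O4 breaks. These two lie on opposite sides of the ring, so the ring comes apart into two fragments, one holding C2 and C6, the other holding O4 and C1. C2-C6 rises to a double bond. O4-C1 rises to a double bond. No hydrogen moves.

What is new in the products: the ring is gone, and C2 is a stereocentre no more, bearing its hydrogen, its propanoyl group and a double bond to C6. C6 now holds two double bonds, one to C2 and one to its carbonyl oxygen. C1 also holds two double bonds, one to O4 and one to the carbon with the two methyl groups.

In this class one molecule passes through the saddle point; level, geometries and harmonic frequencies: B3LYP-D3(BJ)/def2-SVP; an ideal gas, 298.15 K, 1 atm; barriers count from the reactant at its lowest located minimum. Added here are the changes in zero-point energy and thermal enthalpy and the entropy term, which is minus the temperature times the change in entropy. A correction of -3.6 kcal/mol leads from 48.9 kcal/mol in electronic energy to 45.3 kcal/mol in free energy. By itself the entropy term is -0.9 kcal/mol: on one molecule's way to the saddle point, translation and nearly all rotation stay as they were. 55 reactions counted for the class: a median correction of -3.2 kcal/mol, four in five between -3.7 kcal/mol and -2.8 kcal/mol; here it lies inside that range. Among these reactions a correction of -3.2 kcal/mol brought the electronic barrier to the one in free energy, within a margin of 0.5 kcal/mol, in at least four cases in five. Here: 48.9 kcal/mol less 3.2 kcal/mol leaves 45.7 kcal/mol, against 45.3 kcal/mol computed: 0.4 kcal/mol apart, inside the margin.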